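The bonds to be made and broken can be read from the reaction as drawn, `[H]/N=[C:5](/ON)[CH2:7][CH2:1][NH2:9]>>[CH2:7]=[CH2:1].[H]/N=[C:5](/ON)[NH2:9]`: C5-N9 forms, C7-C5 and C1-N9 break, and C7-C1 rises to a double bond. What exactly has to move? In `[H]/N=[C:5](\[CH2:7][CH2:1][NH2:9])ON`, C5 carries a doubly bonded nitrogen, an oxygen with a further nitrogen on it, and the chain of C7, C1 and N9 that ends in the amino group. In `[H]/N=[C:5](\[NH2:9])ON`, C5 keeps that nitrogen and that oxygen and holds N9 in place of C7. The atoms C7 and C1 leave as `[CH2:7]=[CH2:1]`. At the saddle point, C5, C7, C1 and N9 form a ring of four atoms.

The saddle point and the minima on both sides were optimised at B3LYP-D3(BJ)/def2-SVP. The other two levels, B3LYP/def2-SVP and M06-2X/def2-TZVP, are single points on those geometries. A sceptic has to ask how much the barrier of this one step depends on the level. Does a change of level shift it at all? In which direction, and by how much? The terms have to be clear ahead of any number: the level is B3LYP-D3(BJ)/def2-SVP in the gas phase and the energies are given in electronic energy, unless something else is named; a barrier is counted from the minimum at the reactant end of the path.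

Take the first of the two single-point levels. What does this change do to the barrier? Going from B3LYP-D3(BJ)/def2-SVP to B3LYP/def2-SVP//B3LYP-D3(BJ)/def2-SVP, in electronic energy in the gas phase, raises the barrier, counted from the minimum at the reactant end of the path, by 1.2 kcal/mol. Now the second of them. What does that change do? Going from B3LYP-D3(BJ)/def2-SVP to M06-2X/def2-TZVP//B3LYP-D3(BJ)/def2-SVP, in electronic energy in the gas phase, raises the barrier, counted from the minimum at the reactant end of the path, by 3.6 kcal/mol.

With the shifts known, what are the barriers themselves? The calculation assigns the step a barrier of 76.0 kcal/mol in electronic energy above the minimum at the reactant end of the path at B3LYP-D3(BJ)/def2-SVP in the gas phase. Next in the order comes a barrier of 77.2 kcal/mol in electronic energy above the minimum at the reactant end of the path at B3LYP/def2-SVP//B3LYP-D3(BJ)/def2-SVP in the gas phase. The third figure is a barrier of 79.6 kcal/mol in electronic energy above the minimum at the reactant end of the path at M06-2X/def2-TZVP//B3LYP-D3(BJ)/def2-SVP in the gas phase.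

One question is left: how do the two ends of the path stand to each other at these levels? The step has a reaction energy in electronic energy between the minima at the two ends of the path at B3LYP-D3(BJ)/def2-SVP in the gas phase that comes to 12.9 kcal/mol. Next comes a reaction energy in electronic energy between the minima at the two ends of the path at B3LYP/def2-SVP//B3LYP-D3(BJ)/def2-SVP in the gas phase that comes to 12.2 kcal/mol. The third figure is a reaction energy in electronic energy between the minima at the two ends of the path at M06-2X/def2-TZVP//B3LYP-D3(BJ)/def2-SVP in the gas phase that comes to 14.1 kcal/mol.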